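`n1nc(c(n1Cc1ccccc1)C)[C:8](=O)[O:3][C@@H:12]1[C@:9]([OH:1])([O:4][CH2:5][C@H:7]([C@H:10]1[OH:11])[OH:6])[CH2:2]O` You asked how this molecule moves and what that motion costs, so let us walk along it. Start at the benzyl group, whose methylene carbon sits on a nitrogen of the triazole ring. The ring carbon beside that nitrogen carries a methyl group, and the next ring carbon carries the ester carbonyl carbon C8. From C8 the chain passes through O3 to C12. Here the second ring begins, running C12-C9-O4-C5-C7-C10 and back to C12. C9 holds the hydroxyl O1 and the hydroxymethyl carbon C2, while C7 and C10 hold the hydroxyls O6 and O11. Those ring atoms are the moving part. The step is a tetrahydropyran ring moving out of its chair. The chair is the one in which O3 on C12 is equatorial, O1 on C9 is axial, C2 on C9 is equatorial, O6 on C7 is axial and O11 on C10 is equatorial. Both geometries and energies were produced by OrbMol v2 (a neural network potential).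

The forecaster read this start as a ketose pyranose in its favoured chair. O1 on C9 gained overlap with electrons on ring oxygen O4, the hydroxymethyl carbon C2 and the large triazole ester kept clear of the ring, and the forecaster took this form to be clearly the lowest. Leaving it, the forecaster reasoned, meant passing a region where several ring torsions flattened, eclipsing substituents along C12-C10 and C10-C7 and especially around the crowded quaternary C9 beside the ester-bearing C12. The chain of hydrogen bonds among O1, O11, O6 and the hydroxymethyl oxygen had to stretch or break partway, which added to the cost, while the ring oxygen eased the torsional load a little, leaving a barrier near that of simple pyranoses and raised somewhat by substitution. In the twist-boat the forecaster saw the overlap at O1 weakened and the ester pushed toward a flagpole-like site, with new hydrogen bonds, some to the ester carbonyl, buying back part of the loss. The benzyl triazole stayed remote, and the forecaster pictured a shallow well behind the barrier.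

Now the calculation. The ring sets out as a chair and finishes as a twist-boat. The group joined through O3-C12 turns as well. Barriers count from the starting form, in gas-phase electronic energy. The path carries a 10.6 kcal/mol barrier. The barrier comes from one starting conformer. The forecast of 10.0 kcal/mol for the barrier ended up 0.6 kcal/mol too low. The end lies 7.4 kcal/mol above the start. The guess for end minus start, 6.0 kcal/mol, came out 1.4 kcal/mol too low. The twist-boat holds a return barrier of 3.2 kcal/mol. The total pucker of the ring reads 0.59 Å at the top, against 0.56 Å in the chair and 0.79 Å in the twist-boat. The potential approximates ωB97M-V in def2-TZVPD. Whether this chair is the lower of the two was not computed. The step ends short of the opposite chair, which was not calculated.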